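`CCOC(=O)[C:3](=[O:5])[CH2:2][SiH:7](C)C>>CCOC(=O)[C:3]([O:5][SiH:7](C)C)=[CH2:2]`

`C[SiH:7](C)[CH2:2][CH:3]=[O:5]>>C[SiH:7](C)[O:5][CH:3]=[CH2:2]`

Read from left to right, both reactions drawn here are of one class: each is a 1,3-shift of a silyl group from carbon to oxygen.

Both reactions share one reacting core: the silicon atom Si7 carries two methyl groups and one hydrogen and is attached to the methylene carbon C2, and C2 is bonded to the carbonyl carbon C3, which is double-bonded to O5. In the same step, Si7-O5 forms and Si7-C2 breaks. The silyl group passes from one end of the three-atom chain C2, C3, O5 to the other. C3-O5 drops to a single bond, and C2-C3 rises to a double bond. The two members differ in the group on C3. In the ethoxycarbonyl member, C3 bears an ethoxycarbonyl group and the reactant is an alpha-keto ester; in the hydrogen member, C3 bears a hydrogen atom and the reactant is an aldehyde. This group stands directly on C3, the middle atom of the chain, next to both C2 and O5; C3 belongs to neither the bond formed nor the bond broken. Each product is a silyl enol ether with a terminal methylene at C2: an ethyl acrylate carrying the silyloxy group on C3 in the ethoxycarbonyl member, and a dimethylsilyl vinyl ether in the hydrogen member.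

Electronic energy and the gas phase apply to every barrier here; either member's barrier starts from the reactant at its lowest located minimum; no lower barrier is named where the two lie within 1.0 kcal/mol; no structure is optimised anew for either level: the geometries are those of B3LYP-D3(BJ)/def2-SVP. At B3LYP/def2-SVP the barrier is 34.1 kcal/mol for the ethoxycarbonyl member and 35.3 kcal/mol for the hydrogen member; the gap is 1.2 kcal/mol, and the lower barrier is the ethoxycarbonyl member's. The ethoxycarbonyl member comes to a barrier of 35.8 kcal/mol at B3LYP-D3(BJ)/def2-SVP, the hydrogen member to one of 35.0 kcal/mol; the gap, 0.8 kcal/mol, is too close to call. Between B3LYP/def2-SVP and B3LYP-D3(BJ)/def2-SVP the two barriers move by +1.7 kcal/mol (the ethoxycarbonyl member) and -0.3 kcal/mol (the hydrogen member): the gap (the hydrogen member's barrier less the ethoxycarbonyl member's) goes from +1.2 kcal/mol to -0.8 kcal/mol and so moves by 2.0 kcal/mol. With 196 pairs of 185 reactions of this class counted, barriers move by 0.7 kcal/mol in the median, gaps by 0.5 kcal/mol, each taken without its sign; in eight of ten pairs the gap moves by 1.2 kcal/mol at most; the order that is called at B3LYP/def2-SVP, in 139 pairs, stands at B3LYP-D3(BJ)/def2-SVP in 109, is turned round in 2 and is too close to call in 28; this pair is one of those counted. For a further pair of this class, the gap at B3LYP/def2-SVP carries over to B3LYP-D3(BJ)/def2-SVP as it is, within 1.2 kcal/mol in eight cases of ten; a single barrier moves further, though by less than twice as much: 0.7 kcal/mol in the median against 0.5 kcal/mol; what is counted is what the change of level does to a pair's gap, not the error of either level. This pair's gap moves by 2.0 kcal/mol, beyond the allowance of 1.2 kcal/mol; and the order that is called at B3LYP/def2-SVP cannot be called at B3LYP-D3(BJ)/def2-SVP.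

How often such an estimate holds was counted on some computed cases of the class; for further cases it may hold less often.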